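Two bonds are at stake in `C[C:8](=O)[C@@:7]1(C)[CH:5]=[CH:6][C:4](c2ccoc2)=[CH:1]1>>C[C:8](=O)[C@H:1]1[C:7](C)=[CH:5][CH:6]=[C:4]1c1ccoc1`: C8-C1 forms and C8-C7 breaks. C8 is the carbonyl carbon of the acetyl group, and it starts on C7, a ring carbon that also bears the methyl group and no hydrogen. C1, the ring neighbour of C7, bears one hydrogen on both sides of the arrow and receives the acetyl group. The stereocentre is C7 in the reactant and C1 in the product. In the five-membered ring, C1-C4 drops to a single bond, C6-C5 drops to a single bond, C7-C5 rises to a double bond and C4-C6 rises to a double bond. The furyl group stays on C4 and the methyl group stays on C7. The step drawn here, read from left to right, is a [1,5]-sigmatropic shift of an acyl group around a cyclopentadiene ring.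

The saddle point and the minima on both sides were optimised at B3LYP-D3(BJ)/def2-SVP, and every other level here is a single point on those structures. How high is the barrier for carrying the acetyl group from C7 to C1? What number does each of the other levels give for it? And where does the product lie relative to the reactant at each level? Unless the sentence names something else, read every energy as electronic energy at B3LYP-D3(BJ)/def2-SVP in the gas phase and every barrier as measured from the reactant at its lowest located minimum.

For the passage of the acetyl group from C7 to C1, the calculation finds an 18.8 kcal/mol barrier in electronic energy above the reactant at its lowest located minimum at B3LYP-D3(BJ)/def2-SVP in the gas phase. A single point on these structures returns a 17.1 kcal/mol barrier in electronic energy above the reactant at its lowest located minimum at PBE0-D3(BJ)/def2-SVP//B3LYP-D3(BJ)/def2-SVP in the gas phase. A second single point yields a 20.2 kcal/mol barrier in electronic energy above the reactant at its lowest located minimum at M06-2X/def2-TZVP//B3LYP-D3(BJ)/def2-SVP in the gas phase. A third gives a 21.2 kcal/mol barrier in electronic energy above the reactant at its lowest located minimum at ωB97X-D/def2-TZVP//B3LYP-D3(BJ)/def2-SVP in the gas phase.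

Now the two ends of the path. The optimised minima carry a reaction energy that comes to -5.6 kcal/mol in electronic energy between the reactant and the product, each at its lowest located minimum at B3LYP-D3(BJ)/def2-SVP in the gas phase. The single points on them come to a reaction energy that comes to -5.6 kcal/mol in electronic energy between the reactant and the product, each at its lowest located minimum at PBE0-D3(BJ)/def2-SVP//B3LYP-D3(BJ)/def2-SVP in the gas phase. The next entry is a reaction energy that comes to -4.5 kcal/mol in electronic energy between the reactant and the product, each at its lowest located minimum at M06-2X/def2-TZVP//B3LYP-D3(BJ)/def2-SVP in the gas phase. The third single point yields a reaction energy that comes to -5.2 kcal/mol in electronic energy between the reactant and the product, each at its lowest located minimum at ωB97X-D/def2-TZVP//B3LYP-D3(BJ)/def2-SVP in the gas phase.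

How far does each single-point barrier stand from the one at the level of the optimisation? Taking the levels in the same sequence, going from B3LYP-D3(BJ)/def2-SVP to PBE0-D3(BJ)/def2-SVP//B3LYP-D3(BJ)/def2-SVP, in electronic energy in the gas phase, lowers the barrier, counted from the reactant at its lowest located minimum, by 1.7 kcal/mol. Next, going from B3LYP-D3(BJ)/def2-SVP to M06-2X/def2-TZVP//B3LYP-D3(BJ)/def2-SVP, in electronic energy in the gas phase, raises the barrier, counted from the reactant at its lowest located minimum, by 1.4 kcal/mol. Finally, going from B3LYP-D3(BJ)/def2-SVP to ωB97X-D/def2-TZVP//B3LYP-D3(BJ)/def2-SVP, in electronic energy in the gas phase, raises the barrier, counted from the reactant at its lowest located minimum, by 2.4 kcal/mol.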